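In the reactant, `C[C@@:9]1([N+](=O)[O-])[CH2:2][CH:7]=[N:1]1`, C9 carries a methyl group and a nitro group and is bonded to the methylene carbon C2 and to N1. C7 carries one hydrogen, is bonded to C2 and is double-bonded to N1. These four atoms make up a ring of four. The step as drawn is `C[C@@:9]1([N+](=O)[O-])[CH2:2][CH:7]=[N:1]1>>C/[C:9]([N+](=O)[O-])=[N:1]/[CH:7]=[CH2:2]`.

What changes between the two sides? C2-C9 breaks, and the ring is lost. C2-C7 rises to a double bond, N1-C9 rises to a double bond, and C7-N1 drops to a single bond. The methyl and nitro groups stay on C9, and the product is an open chain running from the methylene end C2 through C7 and N1 to C9. The step drawn here, read from left to right, is a four-electron ring opening of a 1-azetine.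

At which level was the saddle point found? It and the minima on both sides were optimised at B3LYP-D3(BJ)/def2-SVP in the gas phase. Two other levels, M06-2X/6-31G(d) and PBE0-D3(BJ)/def2-SVP, enter as single points on those same structures. Two questions are open: how far does the barrier of this step differ from level to level, and how high does it stand at each?

One convention comes before the energies. Unless the sentence names something else, read every energy as electronic energy at B3LYP-D3(BJ)/def2-SVP in the gas phase and every barrier as measured from the reactant at its lowest located minimum.

What does the change to M06-2X/6-31G(d) do to the barrier? In the calculation, from B3LYP-D3(BJ)/def2-SVP to M06-2X/6-31G(d)//B3LYP-D3(BJ)/def2-SVP the barrier, counted from the reactant at its lowest located minimum, rises by 5.2 kcal/mol; both barriers are in electronic energy in the gas phase.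

And the change to PBE0-D3(BJ)/def2-SVP? For this ring opening, from B3LYP-D3(BJ)/def2-SVP to PBE0-D3(BJ)/def2-SVP//B3LYP-D3(BJ)/def2-SVP the barrier, counted from the reactant at its lowest located minimum, rises by 2.8 kcal/mol; both barriers are in electronic energy in the gas phase.

With both shifts settled, how high is the barrier itself at each level? As computed for this step, with the saddle point and the minima on both sides kept as optimised at B3LYP-D3(BJ)/def2-SVP, the barrier in electronic energy above the reactant at its lowest located minimum in the gas phase comes to 32.4 kcal/mol at B3LYP-D3(BJ)/def2-SVP, 37.6 kcal/mol at M06-2X/6-31G(d) and 35.2 kcal/mol at PBE0-D3(BJ)/def2-SVP.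

And what separates the product from the reactant at these same levels? The calculation arrives at a reaction energy of -8.0 kcal/mol at B3LYP-D3(BJ)/def2-SVP in the gas phase, in electronic energy, between the reactant and the product, each at its lowest located minimum. Next comes a reaction energy of -1.5 kcal/mol at M06-2X/6-31G(d)//B3LYP-D3(BJ)/def2-SVP in the gas phase, in electronic energy, between the reactant and the product, each at its lowest located minimum. The third value is a reaction energy of -2.4 kcal/mol at PBE0-D3(BJ)/def2-SVP//B3LYP-D3(BJ)/def2-SVP in the gas phase, in electronic energy, between the reactant and the product, each at its lowest located minimum.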